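`C=C/[CH:7]=[N+:3](/C)[CH2-:2].COC[C:1]#[CH:9]`

One position changes in this series: the group on C1 of a terminal alkyne. Five groups go there: methoxymethyl, ethyl, 2-pyridyl, 3-pyridyl and hydroxymethyl. To a synthetic chemist this is one reaction tried with five alkynes against a single partner, `C=C/C=[N+](\[CH2-])C`. The methoxymethyl case, drawn out with labels, is `C=C/[CH:7]=[N+:3](/C)[CH2-:2].COC[C:1]#[CH:9]>>C=C[C@@H:7]1[N:3](C)[CH2:2][C:1](COC)=[CH:9]1`.

The partner carries a positive charge on N3 and a negative charge on the methylene carbon C2, and N3 is double-bonded to C7, which bears a vinyl group. In every member two bonds form: C7-C9 and C2-C1. C7, N3, C2, C1 and C9 are the reacting atoms, and at the transition state they form a ring of five atoms. C7-N3 drops to a single bond, and C9-C1, a triple bond in the alkyne, is a double bond in the product. That product is `C=C[C@H:7]1[CH:9]=[C:1](COC)[CH2:2][N:3]1C`, with the vinyl group on C7, a methyl group on N3 and the group under test on C1.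

The group that varies therefore sits directly on a reacting atom. C1 is the alkyne carbon that takes the new bond from C2, while C9 at the other end of the triple bond keeps its hydrogen.

The drawings sort the alkynes into two sets. In three of them a saturated carbon joins the group to C1. The methoxymethyl and hydroxymethyl groups, in `[CH:9]#[C:1]COC` and `[CH:9]#[C:1]CO`, have an oxygen on that carbon, and the ethyl group, in `[CH:9]#[C:1]CC`, has a methyl group there. In the other two a carbon of a pyridine ring sits directly on C1. These two differ in the place of the ring nitrogen: in `C#Cc1ccccn1` it is bonded to the ring carbon that holds the alkyne, and in `C#Cc1cccnc1` one carbon lies between them.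

How high is each barrier? How far have the new bonds come at the transition state? And what moves along with the barrier from one alkyne to the next?

Start with the height of the climb. The ground rule for all that comes: barriers are counted from the separated molecules; unless something else is named they are given in electronic energy, in the gas phase, at ωB97M-V/def2-TZVP//B3LYP-D3(BJ)/def2-SVP. In the calculation, the barrier in electronic energy above the separated molecules at ωB97M-V/def2-TZVP//B3LYP-D3(BJ)/def2-SVP in the gas phase for the ethyl member, 2.8 kcal/mol, is higher than that for the methoxymethyl member, -0.2 kcal/mol. For the two pyridyl alkynes, computed side by side, the barrier in electronic energy above the separated molecules at ωB97M-V/def2-TZVP//B3LYP-D3(BJ)/def2-SVP in the gas phase for the 2-pyridyl member, -1.1 kcal/mol, is lower than that for the 3-pyridyl member, 0.8 kcal/mol. The remaining alkyne is computed with a barrier of -0.3 kcal/mol in electronic energy above the separated molecules at ωB97M-V/def2-TZVP//B3LYP-D3(BJ)/def2-SVP in the gas phase for the hydroxymethyl member. Those five numbers cover a range of 3.9 kcal/mol between the lowest and the highest value of the barrier in electronic energy above the separated molecules at ωB97M-V/def2-TZVP//B3LYP-D3(BJ)/def2-SVP in the gas phase in the series.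

Where on the path does the saddle point lie? Bond changes are the next thing to read, and a note on terms comes with them: by bond order is meant the Wiberg bond order in the IAO basis, by charge the IAO charge, at B3LYP-D3(BJ)/def2-SVP. In the optimised structures, the transition state is early in all five members.

How far have C7-C9 and C2-C1 each come? Take the two alkynes with oxygen in the group: at the transition state of the methoxymethyl member, C2-C1 and C7-C9 are about equally far along, and C2-C1 and C7-C9 are about equally far along at the transition state of the hydroxymethyl member. With the ethyl group on C1, C7-C9 has covered 19% of the way to its product bond order at the transition state of the ethyl member, and C2-C1 has covered 24% of the way to its product bond order. For the 2-pyridyl ring, C7-C9 has covered 24% of the way to its product bond order at the transition state of the 2-pyridyl member, and C2-C1 has covered 18% of the way to its product bond order. For the 3-pyridyl ring, C7-C9 has covered 23% of the way to its product bond order at the transition state of the 3-pyridyl member, and C2-C1 has covered 19% of the way to its product bond order.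

Another quantity to read at the transition state is the charge on C9, the alkyne carbon that carries the hydrogen in all five. The group under test stands on its neighbour C1. Read across the members, in rising order of the charge on C9 at the transition state: the ethyl member, -0.28 e, and the hydroxymethyl member, -0.27 e, and the methoxymethyl member, -0.26 e, about the same; the 2-pyridyl member, -0.23 e, and the 3-pyridyl member, -0.23 e, about the same.

That leaves the reaction energies, the remaining thing to set beside the barriers. The calculation gives a reaction energy for the methoxymethyl member of -83.3 kcal/mol in electronic energy between the separate, relaxed molecules of the two sides at ωB97M-V/def2-TZVP//B3LYP-D3(BJ)/def2-SVP in the gas phase. With the ethyl group on C1 the computed figure is a reaction energy for the ethyl member of -81.7 kcal/mol in electronic energy between the separate, relaxed molecules of the two sides at ωB97M-V/def2-TZVP//B3LYP-D3(BJ)/def2-SVP in the gas phase. The 2-pyridyl ring brings a reaction energy for the 2-pyridyl member of -85.7 kcal/mol in electronic energy between the separate, relaxed molecules of the two sides at ωB97M-V/def2-TZVP//B3LYP-D3(BJ)/def2-SVP in the gas phase. Next comes a reaction energy for the 3-pyridyl member of -82.7 kcal/mol in electronic energy between the separate, relaxed molecules of the two sides at ωB97M-V/def2-TZVP//B3LYP-D3(BJ)/def2-SVP in the gas phase. Beside these stands a reaction energy for the hydroxymethyl member of -83.8 kcal/mol in electronic energy between the separate, relaxed molecules of the two sides at ωB97M-V/def2-TZVP//B3LYP-D3(BJ)/def2-SVP in the gas phase.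

Does the reaction energy go along with the barrier here?

Among the five members, in every pair that differs in both, the lower barrier in electronic energy above the separated molecules at ωB97M-V/def2-TZVP//B3LYP-D3(BJ)/def2-SVP in the gas phase goes with the lower reaction energy between the separate, relaxed molecules of the two sides; in one further pair the barrier differs though the reaction energy does not.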